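The bonds to be made and broken are named by atom labels on the reaction as drawn: `Clc1cccc([C:1]2=[C:4](Cl)[C:9](=[O:6])[C:2](=[O:7])[O:5]2)c1>>[O+:7]#[C-:2].Clc1cccc([C:1](=[O:5])[C:4](Cl)=[C:9]=[O:6])c1`. The step drawn here, read from left to right, is a loss of carbon monoxide from a furan-2,3-dione to an alpha-oxoketene.

No bond has to be made between atoms that are still apart in the reactant, and two bonds have to go: O5-C2 and C2-C9 break. One molecule enters and two leave. The reactant is drawn as a five-membered ring with one oxygen and four carbons. Going round the ring, O5 is joined to C1, C1 to C4 by a double bond, C4 to C9, C9 to C2, and C2 back to O5. The two bonds that break meet at C2, the carbonyl carbon that carries O7. With O5-C2 and C2-C9 broken, C2 and O7 stand apart as carbon monoxide, drawn with a formal negative charge on C2 and a formal positive charge on O7. The other five labelled atoms remain as an open chain that runs O5, C1, C4, C9, O6.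

The bonds along that chain are redrawn. O5-C1 rises to a double bond, and C4-C1 drops to a single bond. C9-C4 rises to a double bond, and C2-O7 rises to a triple bond. C9-O6 is drawn as a double bond on both sides of the arrow. In the product, C1 is thus a ketone carbon, and C4 and C9 form the cumulated unit of the ketene, which ends in O6.

The reacting atoms carry the following groups. C1 bears a chlorophenyl ring, with the ring's chlorine meta to the point of attachment, and this aryl group stays on C1 in the product. C4 bears a chlorine atom, which also stays in place, and C4 stands between C1 and C9. C9 carries O6 and stands next to C2. None of the five ring atoms bears a hydrogen.

Counted from the minimum at the reactant end of the path, the energies are electronic, at B3LYP-D3(BJ)/def2-SVP in the gas phase; how far a bond has come is measured by the share made of its change in Wiberg bond order from end to end of the path. The step has a barrier of 34.9 kcal/mol and a reaction energy of +25.5 kcal/mol. At the saddle point O5-C2 measures 2.16 Å (bond order 0.19) and C2-C9 measures 2.15 Å (bond order 0.30). There the two breaking bonds have come 74% of their way on the mean; in its class, 158 steps computed alike, the median is 69% and eight of ten lie between 65% and 74%: this step lies at the upper edge of that span. These steps split at their median reaction energy, +18.8 kcal/mol: the less uphill half has its saddle points at a median of 67%, the other half at 72%: in this class the bonds have come less far at the saddle points of the less uphill steps; this step is of the more uphill half. Taken class by class, 87 classes computed alike: the classes' saddle points lie at a median of 27% in the third with the most downhill median reaction energies (-107.9 kcal/mol to -31.5 kcal/mol), 39% in the middle third, 51% in the third at the uphill end (-9.5 kcal/mol to +39.7 kcal/mol); this step's class, at +18.8 kcal/mol, belongs to the last third; for related steps textbooks know this direction, the more downhill the earlier the saddle point, as the Hammond postulate. In 78 of every 100 steps of this step's class the bond that stands in O5-C2's place is further along at the saddle point than the one in C2-C9's, in 0 the other way round; in 22 the two are level or no call can be made; in this step O5-C2 is the further along. On the same geometries the more reliable ωB97M-V/def2-TZVP gives this step a reaction energy of +18.0 kcal/mol. At ωB97M-V/def2-TZVP the median reaction energy for this step's class would be about +12 kcal/mol in place of +18.8 kcal/mol.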